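Let us start at the reactant end of the path, with the open chain on the board, and write the whole step out: `C/[N:3]=[CH:6]/[N-:9][N+:8]#[C:7]c1cc(F)cc(F)c1>>C[n:3]1[cH:6][n:9][n:8][c:7]1-c1cc(F)cc(F)c1`. The step drawn here, read from left to right, is a ring closure of an N-imidoyl nitrile imine to a 4H-1,2,4-triazole.

Now we read the left-hand side atom by atom. N3 bears a methyl group and is doubly bonded to C6. C6 carries one hydrogen and is singly bonded to N9, the atom with the formal negative charge. N9 is joined to N8, the atom with the formal positive charge, and N8 is triply bonded to C7. C7 in turn carries a phenyl ring with a fluorine at each of its two meta positions. So the chain runs N3, C6, N9, N8, C7, and its two ends are the atoms that have to meet.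

On the right-hand side we find a five-membered ring. Its members are N3, C6, N9, N8 and C7, and the methyl group and the fluorinated phenyl ring stay on N3 and on C7. One new bond is drawn, C7-N3, and it closes the ring. Writing the ring with alternating bonds, we see N9-C6 rise to a double bond, C6-N3 drop to a single bond, and the triple bond C7-N8 become a double bond.

Two conventions go on the board now. Here the level is B3LYP-D3(BJ)/def2-SVP in the gas phase, energies are told in electronic energy and a barrier is measured from the minimum at the reactant end of the path, save where something else is named. Also, by bond order is meant the Wiberg bond order in the IAO basis.

Where on this path does the transition state lie? The transition state lies at 18% of the stretch of the path in which the bonds change. How high is the barrier to reach it? The calculation finds a 5.9 kcal/mol barrier at B3LYP-D3(BJ)/def2-SVP in the gas phase, in electronic energy, above the minimum at the reactant end of the path. Beside it we set a 4.6 kcal/mol barrier at ωB97M-V/def2-TZVP//B3LYP-D3(BJ)/def2-SVP in the gas phase, in electronic energy, above the minimum at the reactant end of the path. How far has the new bond between C7 and N3 come at that transition state? Early or late is judged here by the bond order: the forming bond has come 12% of its way at the transition state (early under 40%, late over 60%), which makes it early; the place on the way, in per cent of the stretch, is a second measure. Along the path the bonds change in one stage.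

Now our eyes go to C7-N3. 26% of the way along the stretch of the path in which the bonds change, the electronic energy at B3LYP-D3(BJ)/def2-SVP in the gas phase lies 5.7 kcal/mol above the minimum at the reactant end of the path; C7-N3 measures 2.38 Å (bond order 0.25). At which place on the path has C7-N3 made half of its change? C7-N3 has made half of its change by 56% of the stretch of the path in which the bonds change. We stay with C7-N3. 75% of the way along the stretch of the path in which the bonds change, the electronic energy at B3LYP-D3(BJ)/def2-SVP in the gas phase lies 16.6 kcal/mol below the minimum at the reactant end of the path; C7-N3 measures 1.73 Å (bond order 0.90). The path goes on beyond the point at 75% of that stretch: the energy there is still 36.4 kcal/mol above the minimum at the product end of the path. For the whole step we write down a -53.0 kcal/mol reaction energy at B3LYP-D3(BJ)/def2-SVP in the gas phase, in electronic energy, between the minima at the two ends of the path. This step's reaction energy is better taken from ωB97M-V/def2-TZVP, which on the same geometries gives -61.8 kcal/mol.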